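How far along its path does the saddle point of this step lie, and where does that place the step among the others of its class?

In the reactant `N#CC[C:5](=[CH2:3])[N-:9][N+:8]#[C:6]c1ccccc1`, C6 carries a phenyl group and is joined to N8 by a triple bond. N8 bears the formal positive charge and has no substituent beyond its two neighbours in the chain. N9, next to it, bears the formal negative charge and carries no hydrogen. N9 is bonded to C5, which carries a cyanomethyl group, a methylene linked to a cyano group, and which is joined by a double bond to C3. C3 is a plain methylene end, with two hydrogens and no other group. The whole reaction is `N#CC[C:5](=[CH2:3])[N-:9][N+:8]#[C:6]c1ccccc1>>N#CC[C:5]1=[N:9][N:8]=[C:6](c2ccccc2)[CH2:3]1`. As drawn, from left to right, this step is a 1,5-electrocyclisation of an N-vinyl nitrile imine.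

In the reactant, the atoms C3, C5, N9, N8 and C6 make up an open chain with C3 and C6 at its two ends. One new bond closes this chain: C6-C3 forms, between the methylene end and the carbon that bears the phenyl group. No bond breaks in this step. The other changes are changes of order along the chain. C5-C3 drops to a single bond. N9-C5 rises to a double bond. C6-N8 goes from the triple bond of the reactant to the double bond of the product.

The product `N#CC[C:5]1=[N:9][N:8]=[C:6](c2ccccc2)[CH2:3]1` has no formal charges and holds a five-membered ring. Its two nitrogens stand next to each other in that ring, each with a double bond to a ring carbon. C3 is now a ring methylene between C5 and C6, and it keeps its two hydrogens. C5 keeps the cyanomethyl group as a side chain, and C6 keeps the phenyl group. Neither the cyano group nor the phenyl group has a bond that changes as drawn.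

Counted from the minimum at the reactant end of the path, the energies are electronic, at B3LYP-D3(BJ)/def2-SVP in the gas phase; how far a bond has come is measured by the share made of its change in Wiberg bond order from end to end of the path. The barrier comes to 18.2 kcal/mol, the reaction energy to -37.7 kcal/mol. The saddle point in numbers: C6-C3 2.38 Å (bond order 0.33). The 104 steps of its class, computed alike, have a median of 26% for how far the forming bond has come at the saddle point, and eight of ten lie between 25% and 28%; here it is 28%: this step lies at the upper edge of that span, within a point of its end. Cut in two at their median reaction energy, -39.9 kcal/mol, these steps stand so: the more downhill half has its saddle points at a median of 26%, the other half at 27%: within a point of each other: in this class the two halves do not part; this step is of the less downhill half. Over 154 classes computed alike the classes' saddle points lie at a median of 26% in the most downhill third of the classes, by their median reaction energies (-108.0 kcal/mol to -35.0 kcal/mol), of 39% in the middle third and of 51% in the third at the uphill end (-10.0 kcal/mol to +38.3 kcal/mol); this step's class, at -39.9 kcal/mol, stands in the first third; for related steps textbooks know this direction, the more downhill the earlier the saddle point, as the Hammond postulate. On a next step of this step's class allow for 2 points to either side of the class's median: eight of ten or more of its steps lie within that. B3LYP-D3(BJ)/def2-SVP puts this step's reaction energy too high: on the same geometries ωB97M-V/def2-TZVP gives -48.6 kcal/mol. At ωB97M-V/def2-TZVP the median reaction energy for this step's class would be about -51 kcal/mol in place of -39.9 kcal/mol.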